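Take the labels in `[CH:9]#[N+:8][CH2-:7].COCC[C:4]#[CH:1]>>COCC[C:4]1=[CH:1][CH:9]=[N:8][CH2:7]1`: C9-C1 and C7-C4 are the bonds to be made. The step drawn here, read from left to right, is a 1,3-dipolar cycloaddition of a nitrile ylide to an alkyne. And what has to be broken? No bond breaks outright. What do you have on the left? In `[CH:9]#[N+:8][CH2-:7]`, C9 bears one hydrogen and a triple bond to N8, which carries the positive charge; N8 is singly bonded to C7, a methylene end with the negative charge. In `COCC[C:4]#[CH:1]`, C1 is the terminal alkyne carbon with its hydrogen, and C4 bears the two-carbon chain that ends in a methoxy group. What is new on the right? In `COCC[C:4]1=[CH:1][CH:9]=[N:8][CH2:7]1` you find a neutral five-membered ring, with a C1-C4 double bond and a double bond between C9 and N8. Barriers from the separated molecules, in electronic energy, in the gas phase, on geometries optimised at B3LYP-D3(BJ)/def2-SVP. At B3LYP/def2-SVP this step's barrier is 13.9 kcal/mol, at B3LYP-D3(BJ)/def2-SVP 8.5 kcal/mol: a move by -5.4 kcal/mol. In its class, 143 steps computed alike, the same change comes to -6.3 kcal/mol in the median and to between -9.1 kcal/mol and -5.2 kcal/mol in eight of ten: this step lies inside that span. Take the barrier at B3LYP/def2-SVP of a next step computed alike and add the median of its class; the barrier at B3LYP-D3(BJ)/def2-SVP should lie within 2.8 kcal/mol of that: the sum lay that near in eight of ten or more of the steps counted. Left as it stands, this step's 13.9 kcal/mol at B3LYP/def2-SVP lies 5.4 kcal/mol from its barrier at B3LYP-D3(BJ)/def2-SVP; the class's median added gives a sum of 7.6 kcal/mol, 0.9 kcal/mol away: within the allowance. This step is itself among the 143 steps counted.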